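The reactant `C[Si](C)(C)C[C@H:4]1[CH2:8][CH2:7][C:2]1=O` is a ring of four carbons that holds a carbonyl group and carries one side chain. The carbonyl carbon is C2, bonded to the oxygen and to the ring carbons C7 and C4. C7 is a plain methylene. C4 bears one hydrogen and the side chain, a methylene that leads to a trimethylsilyl group, so silicon stands on a carbon attached to C4. C8, another plain methylene, links C7 to C4 and completes the ring.

The step as drawn is `C[Si](C)(C)C[C@H:4]1[CH2:8][CH2:7][C:2]1=O>>C[Si](C)(C)C[CH:4]=[CH2:8].O=[C:2]=[CH2:7]`. The step drawn here, read from left to right, is a [2+2] cycloreversion of a cyclobutanone to a ketene and an alkene. Its two products are the alkene `[CH2:8]=[CH:4]C[Si](C)(C)C`, which keeps the side chain on C4, and the ketene `[CH2:7]=[C:2]=O`, which keeps the oxygen on C2. In the drawing, C7-C8 breaks and C4-C2 breaks. C7-C2 rises to a double bond and C8-C4 rises to a double bond. What is left of the ring is two pairs of carbons, C2 with C7 and C4 with C8. No bond to silicon changes in the drawing.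

What should one expect from these structures alone? The forecaster reasoned that the opening would trade two ring bonds for two new double bonds and would cost energy overall. It concluded that the transition state should be late and should resemble the separated fragments. The forecaster expected the two new double bonds to be largely formed there. On the sequence of events, the forecaster reasoned that the carbonyl oxygen would accept negative charge as a ring bond stretched. It reasoned that C4 would then take on cationic character and that the neighbouring carbon-silicon bond would stabilise that charge. The forecaster concluded that C4-C2 would therefore stretch first and that C7-C8 would give way only afterwards. The forecaster argued that the same silicon effect would also lower the barrier relative to an unsubstituted cyclobutanone. Despite the uneven cleavage the forecaster expected one concerted stage through one transition state and no hidden intermediate.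

With these expectations stated, the path can be followed from the reactant end. What follows is electronic energy at B3LYP-D3(BJ)/def2-SVP in the gas phase wherever nothing else is named, with each barrier counted from the minimum at the reactant end of the path. Bond orders are Wiberg bond orders in the IAO basis. The quantities to watch along the way are the lengths and bond orders of the two ring bonds that break, C7-C8 and C4-C2.

How far have these two bonds gone by the middle of the stretch? At 50% of the stretch of the path in which the bonds change the electronic energy at B3LYP-D3(BJ)/def2-SVP in the gas phase is 52.6 kcal/mol above the minimum at the reactant end of the path, with C7-C8 at 2.44 Å (bond order 0.40), C4-C2 at 1.72 Å (0.65). Where on the path does the energy peak? The transition state comes at 53% of the stretch of the path in which the bonds change. On the position of this saddle point, the blind forecast that the transition state would be late does not hold: judged by how far the bond changes have come, the transition state is central.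

Its height is the next question. The calculation assigns the transition state a barrier of 52.8 kcal/mol in electronic energy above the minimum at the reactant end of the path at B3LYP-D3(BJ)/def2-SVP in the gas phase. Beside it stands a barrier of 56.2 kcal/mol in electronic energy above the minimum at the reactant end of the path at ωB97M-V/def2-TZVP//B3LYP-D3(BJ)/def2-SVP in the gas phase. Turning to that height, the blind forecast of 48.0 kcal/mol for the barrier in electronic energy above the minimum at the reactant end of the path at B3LYP-D3(BJ)/def2-SVP in the gas phase came out 4.8 kcal/mol too low.

How many stages does the path have? The blind forecast that the path would run in one stage holds: the path has a single stage.

Do the two ring bonds change together or one after the other? At the transition state, C7-C8 is further along than C4-C2. C7-C8 reaches half of its change at 44% of the stretch of the path in which the bonds change, and C4-C2 reaches half of its change at 60% of that stretch. On the sequence of the two cleavages, the blind forecast that C4-C2 would change before C7-C8 along the path does not hold: along the path C7-C8 changes before C4-C2.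

Past the transition state, the same two bonds remain the ones to watch. At 96% of the stretch of the path in which the bonds change the electronic energy at B3LYP-D3(BJ)/def2-SVP in the gas phase is 36.0 kcal/mol above the minimum at the reactant end of the path, with C7-C8 at 2.79 Å (bond order 0.02), C4-C2 at 2.40 Å (0.10). The point at 96% of that stretch is not the path's end: its energy stands 12.4 kcal/mol above the minimum at the product end of the path. The step as drawn carries a reaction energy of 23.6 kcal/mol in electronic energy between the minima at the two ends of the path at B3LYP-D3(BJ)/def2-SVP in the gas phase.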